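What does it take for this formate ester to split into formic acid and an alkene, and how high is the barrier?

Start with the bonds that have to be made and broken, and keep the labelled reaction in view: `C1CC[CH:3]([CH2:1][O:8][CH:2]=[O:6])C1>>[OH:6][CH:2]=[O:8].C1CC[C:3](=[CH2:1])C1`. H3-O6 forms, H3-C3 breaks and C1-O8 breaks. That makes one new bond and two lost ones. Three other bonds change their order: C3-C1 rises to a double bond, O8-C2 rises to a double bond, and C2-O6 drops to a single bond.

Now walk along the reactant atom by atom. C3 is a carbon of the five-membered ring, and it carries H3 and the side chain. C1 is the methylene carbon of that side chain, joined to C3 on one side and to O8 on the other. O8 is the ester oxygen, and it links C1 to C2. C2 is the formyl carbon, with its own hydrogen, a single bond to O8 and a double bond to O6.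

Then look at the products. Formic acid, `[O:8]=[CH:2][OH:6]`, holds C2 with both oxygens still on it, but the two have traded roles: O6 now carries the former H3 and sits on a single bond to C2, while O8 is the doubly bonded oxygen. The alkene, `[CH2:1]=[C:3]1CCCC1`, holds C3 and C1 joined by a double bond, with C1 as a methylene end on the intact five-membered ring. The other four ring carbons take no part, C1 keeps its two hydrogens, and C2 keeps its one. No atom bears a formal charge in any of the three structures as drawn.

H3 has to get from C3 to O6, and the chain between those two atoms runs through C1, O8 and C2. At the saddle point the reacting atoms form a ring of six atoms: C3, C1, O8, C2, O6 and H3. What remains is the height of that pass.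

No structure was relaxed in a solvent: each number there rests on single points at the gas-phase geometries and is set against the gas phase; energies are electronic, at B3LYP-D3(BJ)/def2-SVP, the barrier counted from the minimum at the reactant end of the path; 0.5 kcal/mol or less counts as about the same. The calculation finds a barrier of 48.6 kcal/mol in the gas phase. In the conductor-like model acetonitrile lowers the barrier by 0.5 kcal/mol and toluene lowers it by 0.3 kcal/mol: both count as about the same as in the gas phase. In SMD acetonitrile lowers the barrier by 0.1 kcal/mol and toluene raises it by 0.1 kcal/mol: both count as about the same as in the gas phase. Which of the two continuum models is used, the conductor-like one or SMD, moves the barrier by no more than 0.5 kcal/mol for either solvent. By charge is meant the IAO charge. The named atoms are the ring carbon C3, its hydrogen H3, the methylene carbon C1, the ester oxygen O8, the formyl carbon C2 and the doubly bonded oxygen O6: H3-O6 forms, H3-C3 and C1-O8 break, C3-C1 and O8-C2 rise to a double bond, and C2-O6 drops to a single bond. At the transition state the named atoms bear 0.38 e more charge, signs aside, than at the reactant end of the path. Of every 100 steps computed alike whose named atoms bear over 0.10 e more charge, signs aside, at the transition state, acetonitrile in the conductor-like model lowers the barrier in 73, leaves it about the same in 20 and raises it in 7: this step is one of the 20 with about the same barrier; in SMD acetonitrile leaves this step's barrier about the same.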